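`O=c1o[cH:7][cH:8][cH:1][cH:3]1.CS(=O)(=O)/[CH:4]=[CH:6]/C>>CS(=O)(=O)[C@H:4]1[C@@H:3]2C(=O)O[C@@H:7]([CH:8]=[CH:1]2)[C@@H:6]1C`

`O=c1o[cH:7][cH:8][cH:1][cH:3]1.CCOC(=O)/[CH:4]=[CH:6]/C>>CCOC(=O)[C@@H:4]1[C@H:3]2C(=O)O[C@H:7]([CH:8]=[CH:1]2)[C@H:6]1C`

The two reactions shown share their class: either one, taken from left to right as drawn, is a Diels-Alder reaction of a 2-pyrone with an alkene.

Both reactions start from the same pyrone, and in both the alkene partner carries a methyl group on C6. The pyrone is a six-membered ring that holds one oxygen with a carbonyl carbon next to it. Its two ring carbon-carbon double bonds are drawn at C3-C1 and C8-C7. The alkene has its double bond at C4-C6. So each left-hand side has two separate molecules, and each right-hand side has one. That product is bicyclic: a six-membered carbon ring with a two-atom bridge of a carbonyl carbon and an oxygen. The bridge links C3 and C7.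

Two bonds form in each reaction, C3-C4 and C7-C6. C4-C6 drops to a single bond, C3-C1 drops to a single bond, and C8-C7 drops to a single bond. C1-C8 rises to a double bond. No pair of bonded atoms loses its bond altogether.

One group differs. In the methylsulfonyl member, C4 carries a methylsulfonyl group, bonded through sulfur. In the ethoxycarbonyl member, C4 carries an ethoxycarbonyl group, bonded through its carbonyl carbon. On both sides that group sits directly on C4, an atom whose bonds change: on the left an end of the double bond C4-C6, on the right a ring carbon joined to C3 and C6.

Only the medium changes; the reaction energies stay electronic and at B3LYP-D3(BJ)/def2-SVP; right-hand side less left-hand side, taken between the separate, relaxed molecules of the two sides: that is either member's reaction energy; reactants and products keep their gas-phase structures, and the solvent model is applied to these in a single-point calculation; two reaction energies within 1.0 kcal/mol of each other are too close to call; otherwise the more negative one is named as the lower.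

For the reaction energy in the gas phase the calculation returns -29.1 kcal/mol for the methylsulfonyl member and -23.5 kcal/mol for the ethoxycarbonyl member: the methylsulfonyl member is lower in reaction energy by 5.6 kcal/mol.

The reaction energies in a conductor-like polarizable continuum model of acetonitrile are -27.4 kcal/mol (the methylsulfonyl member) and -21.8 kcal/mol (the ethoxycarbonyl member): a difference of 5.6 kcal/mol, and the methylsulfonyl member lies lower.

The ethoxycarbonyl member's reaction energy less the methylsulfonyl member's equals the energy of an exchange on paper, in which the ethoxycarbonyl member's reaction runs forwards and the methylsulfonyl member's backwards.

The step from the gas phase to the conductor-like model of acetonitrile changes the reaction energy of the methylsulfonyl member by +1.7 kcal/mol and that of the ethoxycarbonyl member by +1.7 kcal/mol; the difference is +5.6 kcal/mol both times: unchanged to the tenth.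

Within the class (178 counted pairs from 125 reactions), one reaction energy shifts by 1.0 kcal/mol and a pair's difference by 0.4 kcal/mol (median sizes); in eight pairs out of ten the difference changes by 0.8 kcal/mol at most; ranking is possible in the gas phase for 124 pairs: in the conductor-like model of acetonitrile the ranking comes out the same in 115, opposite in none, too close to call in 9; this pair was itself counted.

If a further pair from the class is to be judged, the difference in the gas phase serves as the estimate in the conductor-like model of acetonitrile, to within 0.8 kcal/mol eight times out of ten; of the 124 ranked pairs the ranking survives in 115; single reaction energies are shifted at least twice as much, 1.0 kcal/mol against 0.4 kcal/mol in the median; whether the continuum model is right in itself, these counts do not say.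

The rule holds exactly here: the difference is the same to the tenth at both settings; and the methylsulfonyl member keeps the lower reaction energy from the gas phase to the conductor-like model of acetonitrile.

How often such an estimate holds was counted on some computed cases of the class; for further cases it may hold less often.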